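The forecaster thought of an uncatalysed addition of a protic molecule to a polar double bond, here the nitrogen-oxygen double bond of a nitroso group. Let me fix the players. Partner A is `CN(O)C(=O)[N:7]=[O:9]`, which bears N7 and O9, and partner B is `[OH2:5]`, which bears O5 and H5. In partner A, N7 is double-bonded to O9 and single-bonded to the carbonyl carbon. That carbon also carries a second nitrogen, which bears a methyl group and a hydroxyl group. In this step the N7-O5 bond forms, the O9-H5 bond forms, the O5-H5 bond breaks, and N7-O9 drops to a single bond. The reacting atoms N7, O9, H5 and O5 form a ring of four atoms at the transition state.

Back to the forecast. The forecaster reasoned that N7 would be strongly electrophilic because it carries the carbonyl group and belongs to a polarised double bond. It expected the carbonyl group to help stabilise the negative charge developing on O9 as the proton arrived. That help should bring the barrier below the one for hydrating a simple carbonyl. Against this, the forecaster argued that the ring of four atoms would force the proton transfer into a bent arrangement. It also judged the O5-H5 bond of water to be strong, and it expected that bond to need a good deal of breaking on the way up. The product would bear two hydroxyl groups on one nitrogen, and the forecaster thought that little would be gained for the lost double-bond energy. The forecaster concluded that such a ring and such a product would make the transition state late. It expected N7-O5 to be substantially formed there and O5-H5 to be well stretched, with H5 partly bonded to O9. The forecaster expected a barrier like those of other uncatalysed four-centre hydrations, slightly tempered by the electrophilic nitrogen.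

Now the calculation, geometry before energy. The saddle point has a single imaginary frequency of 1650i cm-1, and along the path the bonds change in one stage. What moves in that mode? O9-H5 makes up 57% of the stretching of the three forming and breaking bonds in the imaginary mode, while O5-H5 makes up 43% of the stretching of the three forming and breaking bonds in the imaginary mode. N7-O5 makes up 1% of the stretching of the three forming and breaking bonds in the imaginary mode.

Next, the lengths, one bond at a time, starting with the bond between the two partners. For scale, take N7-O5 at 1.38 Å at the product end of the path. Against that stands N7-O5 at 1.64 Å at the transition state. The forecast of 1.65 Å for N7-O5 came out 0.01 Å too long, which counts as a hit.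

On the water side, the reference is O5-H5 at 0.97 Å at the reactant end of the path. Beside it stands O5-H5 at 1.15 Å at the transition state. The forecast of 1.25 Å for O5-H5 came out 0.10 Å too long, which counts as a hit.

That leaves the bond that H5 makes to its new partner. The reference there is O9-H5 at 0.98 Å at the product end of the path, and the saddle point has O9-H5 at 1.34 Å at the transition state. Worth writing down for H5 in the ring: O5-H5 at the transition state, 1.15 Å, is shorter than O9-H5, 1.34 Å.

Lengths alone leave the look of the saddle point open, so on to the electronic side. The bond orders are of Wiberg's kind, in the IAO basis and the charges are IAO charges, at B3LYP-D3(BJ)/def2-SVP. The structure has N7-O5 with a bond order of 0.75 at the transition state, next to O5-H5 with a bond order of 0.51 and O9-H5 with a bond order of 0.34. The old double bond appears as N7-O9 with a bond order of 1.14. Converted to progress, N7-O5 stands at 72% of its change in bond order, while O5-H5 stands at 42% of its change in bond order and O9-H5 stands at 40% of its change in bond order. The three forming and breaking bonds have made 51% of their change in bond order on average. The blind forecast that the transition state would be late does not hold: this is a central transition state.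

For the record, here are the charges on the two oxygens. O9 has -0.21 e on O9 at the reactant end of the path and -0.51 e on O9 at the transition state. O5 has -0.66 e on O5 at the reactant end of the path and -0.39 e on O5 at the transition state.

Last come the energies. Barriers are counted from the separated molecules; unless something else is named they are given in electronic energy, in the gas phase, at M06-2X/def2-TZVP//B3LYP-D3(BJ)/def2-SVP. Pulling the two partners into their saddle-point shapes costs energy on both sides: the electronic distortion energy of partner B at B3LYP-D3(BJ)/def2-SVP in the gas phase, 15.2 kcal/mol, is smaller than that of partner A, 22.0 kcal/mol. Beside those stands an electronic interaction energy of 4.9 kcal/mol between the two distorted partners at the transition state at B3LYP-D3(BJ)/def2-SVP in the gas phase. For the height itself, the geometry method gives a 42.2 kcal/mol barrier in electronic energy above the separated molecules at B3LYP-D3(BJ)/def2-SVP in the gas phase. The number to keep in these notes is a 50.0 kcal/mol barrier in electronic energy above the separated molecules at M06-2X/def2-TZVP//B3LYP-D3(BJ)/def2-SVP in the gas phase. The blind forecast of 38.0 kcal/mol for the barrier in electronic energy above the separated molecules at M06-2X/def2-TZVP//B3LYP-D3(BJ)/def2-SVP in the gas phase came out 12.0 kcal/mol too low.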